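Which bonds change in this step, how high is its barrier, and what margin belongs to a further step of its class?

The bonds change in a ring of six reacting atoms at the saddle point of the reaction `[CH2:2]=[CH2:6].CO[CH2:9][CH3:8]>>CO[CH:9]=[CH2:8].[CH3:6][CH3:2]`. A class here gathers steps in which the same bonds change; in this step two carbon-hydrogen bonds form, two carbon-hydrogen bonds break, a carbon-carbon single bond becomes a double bond and a carbon-carbon double bond becomes a single bond; its fellow members are steps that start from two molecules, from a public data set, recomputed here. Membership goes by the changing bonds and by which of them share an atom, not by what else the molecules bear; the largest member has 10 non-hydrogen atoms.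

One molecule is ethene, whose two methylene ends, C2 and C6, are joined by a double bond. The other is ethyl methyl ether. Its C9 is a methylene carbon bonded to C8 and to the ether oxygen, and that oxygen carries a methyl group. C9 bears H9 and one other hydrogen. C8 is a methyl carbon, and H8 is one of its three hydrogens. H9 and H8 thus stand on neighbouring carbons of the ether. On the ether side, C9-H9 and C8-H8 break. On the ethene side, H9-C2 and C6-H8 form, one at each end of the double bond. C9-C8 rises to a double bond, and C6-C2 drops to a single bond. The products are methyl vinyl ether and ethane: C9 now bears the methoxy group and one hydrogen, C8 bears two hydrogens, and C2 and C6 each bear three.

In this class two molecules meet at the saddle point; its barriers here are measured from the separated molecules, at B3LYP-D3(BJ)/def2-SVP, gas phase, on that level's own geometries and harmonic frequencies. No vibration is ever at rest; what all of them keep at absolute zero is the zero-point energy, and its change enters the barrier. With zero-point energy the barrier of this step reads 39.9 kcal/mol, in electronic energy 43.2 kcal/mol: they differ by the correction, -3.3 kcal/mol. 74 steps of the class are counted: their median correction is -3.3 kcal/mol, and four of five run from -4.0 kcal/mol to -2.7 kcal/mol; this step's correction lies inside that range. To estimate a further step of this class, take 3.3 kcal/mol off its electronic barrier and expect to be within 0.7 kcal/mol, as for at least four in five counted steps. 43.2 kcal/mol less 3.3 kcal/mol leaves 39.9 kcal/mol; computed: 39.9 kcal/mol; the gap, 0.0 kcal/mol, lies inside the margin. B3LYP-D3(BJ)/def2-SVP puts this step's electronic barrier too low: on the same geometries ωB97M-V/def2-TZVP gives 51.8 kcal/mol.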